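The ring of atoms in which the bonds change belongs to this step: `C[C:8](C)=[S+:3][O-:6].[CH:7]#[CH:4]>>C[C:8]1(C)[S:3][O:6][CH:4]=[CH:7]1`. The step drawn here, read from left to right, is a 1,3-dipolar cycloaddition of a sulfine (a thiocarbonyl oxide) to an alkyne. On the left stands the sulfine `C[C:8](C)=[S+:3][O-:6]`, whose C8-S3 bond is drawn double. S3 carries a formal positive charge and O6 a formal negative one, and C8 bears two methyl groups. Its partner is ethyne, `[CH:7]#[CH:4]`, with a triple bond C7-C4 and one hydrogen on each of these carbons. On the right stands a single molecule, `C[C:8]1(C)[CH:7]=[CH:4][O:6][S:3]1`, a neutral five-membered ring. Two bonds are new on this side: C8-C7 forms between the carbon of the sulfine and one carbon of ethyne, and O6-C4 forms between the oxygen of the sulfine and the other carbon. No bond is gone outright. C8-S3 drops to a single bond, and C7-C4 is drawn as a double bond in the ring. The formal charges on S3 and O6 are absent from the product, and C8 is a saturated carbon there. Everything here is at B3LYP-D3(BJ)/def2-SVP in the gas phase, the geometries and harmonic frequencies too; both reaction energies are differences between the separate, relaxed molecules of the two sides, product side less reactant side; the class is one in which two molecules become one; each species counts as an ideal gas at 1 atm, 298.15 K. This step has an electronic reaction energy of -60.5 kcal/mol; in free energy it stands at -44.8 kcal/mol: a correction of +15.7 kcal/mol. By itself the entropy term is +12.3 kcal/mol: of two molecules' translation and rotation only one molecule's is left in the product; the rest of the correction, +3.4 kcal/mol, is zero-point energy and thermal enthalpy. Over 22,021 computed steps of every class in which two molecules become one (up to 28 non-hydrogen atoms), the correction has a median of +18.1 kcal/mol, and four in five lie between +16.1 kcal/mol and +19.7 kcal/mol; where no class is known, add 18.1 kcal/mol to the electronic reaction energy and keep a margin of 2.0 kcal/mol. That margin comes from the classes counted, most of them cycloadditions, and does not hold for every class: many steps that join two molecules add only about 15 kcal/mol. Within the class, over 679 counted steps, the correction has its median at +17.8 kcal/mol; +16.3 kcal/mol to +19.2 kcal/mol holds four of five; the step told here stands under that range. On a further step of the class the estimate of the reaction energy in free energy is its electronic reaction energy plus 17.8 kcal/mol, give or take 1.5 kcal/mol, that range's farthest reach from its median; it is the correction's spread that the margin measures: how accurate the reaction energy is at this level is another matter. On this step the coarser rule gives -42.4 kcal/mol against -44.8 kcal/mol computed: 2.4 kcal/mol apart, outside the coarser rule's margin of 2.0 kcal/mol. By the class's rule the estimate is -60.5 kcal/mol plus 17.8 kcal/mol, or -42.7 kcal/mol: a gap of 2.1 kcal/mol to the computed -44.8 kcal/mol, outside that rule's margin of 1.5 kcal/mol; on this step the class's rule is the closer of the two. A basis as small as def2-SVP describes oxidised sulfur poorly. With the geometries unchanged, a better level, ωB97M-V/def2-TZVP, gives this step an electronic reaction energy of -48.5 kcal/mol.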